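What happens when this azide meets this bromoalkyne, and how high is the barrier?

Let us begin with what the drawing puts on and next to the reacting atoms: `C=CC[N:6]=[N+:8]=[N-:7].C[C:4]#[C:3]Br>>C=CC[n:6]1[n:8][n:7][c:4](C)[c:3]1Br`. As drawn, from left to right, this step is a 1,3-dipolar cycloaddition of an azide to an alkyne.

Take the azide. Its chain of three nitrogens runs N6, N8, N7. N6 is the end that carries a substituent, the allyl group, attached through its methylene carbon. The carbon-carbon double bond of that group lies beyond the methylene carbon, bears no label and is the same on both sides of the arrow. N8, in the middle of the chain, bears the formal positive charge. N7, the free end, bears the formal negative charge and has no substituent.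

Now the alkyne. C3 and C4 are joined by the triple bond. C3 carries bromine, and C4 carries a methyl group. The two ends of the azide differ and the two alkyne carbons differ, so the drawing has to say which end meets which carbon.

It pairs N6 with C3 and N7 with C4. N6-C3 forms, and N7-C4 forms. Those are the two new bonds, each joining one end of the azide to one carbon of the alkyne. Nothing breaks, and no atom leaves either molecule. Three further bonds change in order. C3-C4, drawn triple, decreases in order. N6-N8 and N8-N7, both drawn double, decrease in order too. At the saddle point N6, N8, N7, C4 and C3 form a ring of five atoms.

The product holds a new five-membered ring of three nitrogens and two carbons, with no formal charges as drawn. In it N6 bears the allyl group, C3 the bromine and C4 the methyl group, and the allyl group and the bromine stand on neighbouring ring atoms.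

B3LYP-D3(BJ)/def2-SVP for energies, geometries and harmonic frequencies alike, ideal gases at 298.15 K and 1 atm each; in this class two molecules meet at the saddle point, and barriers count from the separated molecules. Added here are the changes in zero-point energy and thermal enthalpy and the entropy term, which is minus the temperature times the change in entropy. This reaction's barrier: 14.3 kcal/mol in electronic energy, 26.7 kcal/mol in free energy; the correction is +12.4 kcal/mol. The entropy term alone comes to +12.2 kcal/mol: at the saddle point two molecules move as one unit, and free motion has turned into vibration. 132 reactions counted for the class: a median correction of +12.4 kcal/mol, four in five between +11.5 kcal/mol and +14.1 kcal/mol; here it lies inside that range. For a further reaction of the class: its electronic barrier plus 12.4 kcal/mol, margin 1.7 kcal/mol: enough in at least four of five counted reactions. 14.3 kcal/mol plus 12.4 kcal/mol makes 26.7 kcal/mol; computed: 26.7 kcal/mol; the gap, 0.0 kcal/mol, lies inside the margin.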